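The bonds to be made in `C1CC1[N+:4](=[CH2:6])[O-:5].C[C:3]#[C:2]Br>>C[C:3]1=[C:2](Br)[O:5][N:4](C2CC2)[CH2:6]1` are C6-C3 and O5-C2, and the bonds that remain but change are C6-N4 and C3-C2. The step drawn here, read from left to right, is a 1,3-dipolar cycloaddition of a nitrone to an alkyne. The nitrone, `[CH2:6]=[N+:4]([O-:5])C1CC1`, carries three reacting atoms in a row: the methylene end C6, the nitrogen N4 and the oxygen O5. C6 is doubly bonded to N4, which bears the formal positive charge, and O5 is singly bonded to N4 and bears the formal negative charge. The third substituent on N4 is a cyclopropyl group, a three-membered carbon ring attached through one of its carbons. The alkyne, `C[C:3]#[C:2]Br`, is a three-carbon chain with a bromine atom at one end. Its triple bond joins C3 and C2; C3 carries a methyl group, C2 carries the bromine atom, and neither atom bears a hydrogen. The two ends of the alkyne differ, and the drawing pairs them in one particular way: C6 is joined to C3, the carbon with the methyl group, and O5 is joined to C2, the carbon with the bromine atom. In the same step, C6-N4 drops to a single bond and C3-C2 drops to a double bond. N4-O5 is drawn as a single bond on both sides of the arrow. The methyl group, the bromine atom and the cyclopropyl group stay on the atoms that held them, and every atom of both molecules ends up in the one product. The new ring in `C[C:3]1=[C:2](Br)[O:5][N:4](C2CC2)[CH2:6]1` has five members, C6, N4, O5, C2 and C3, and it carries no formal charges: O5 now bears C2 as well as N4, and C6 now bears C3 as well as N4.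
Counted from the separated molecules; in this class two molecules meet at the saddle point; all at B3LYP-D3(BJ)/def2-SVP in the gas phase, the geometries and harmonic frequencies too. The energy that vibrations keep at absolute zero, the zero-point energy, differs between starting point and saddle point: that difference is added. In electronic energy 10.7 kcal/mol, with zero-point energy 11.7 kcal/mol: this reaction's correction comes to +1.0 kcal/mol. 203 reactions of the class are counted: their median correction is +1.1 kcal/mol, and four of five run from +0.8 kcal/mol to +1.4 kcal/mol. For a further reaction of the class: its electronic barrier plus 1.1 kcal/mol, margin 0.3 kcal/mol: enough in at least four of five counted reactions. 10.7 kcal/mol plus 1.1 kcal/mol makes 11.8 kcal/mol; computed: 11.7 kcal/mol; the gap, 0.1 kcal/mol, lies inside the margin.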